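Look at the two molecules with me before any energy comes up. The small partner, `[N-:6]=[N+:2]=[O:3]`, is a chain of three atoms: N6 at one end with a formal negative charge, N2 in the middle with a formal positive charge, O3 at the other end. The ring partner, `COC(=O)[C:7]1=[CH:8]C(=O)C=CC1=O`, is a six-membered carbon ring with two ketone groups. Where do the reacting carbons sit? C7 and C8 are joined by a double bond in that ring. C7 bears the methyl ester group and has a ketone carbon as its ring neighbour; C8 bears a hydrogen and stands next to the other ketone carbon.

What has to happen to reach `COC(=O)[C@@:7]12C(=O)C=CC(=O)[C@@H:8]1[O:3][N:2]=[N:6]2`? O3-C8 forms and N6-C7 forms, two new bonds, while C8-C7 and N2-O3 each drop to a single bond. At the saddle point the reacting atoms form a ring of five atoms, and a carbonyl group conjugated with the reacting C8-C7 double bond is s-cis to that bond.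

How high is the barrier, and how does the reaction energy come out? You need a convention before any answer: what follows is electronic energy at B3LYP-D3(BJ)/def2-SVP in the gas phase wherever nothing else is named, with each barrier counted from the separated molecules. The optimised structures give a barrier of 26.1 kcal/mol in electronic energy above the separated molecules at B3LYP-D3(BJ)/def2-SVP in the gas phase. For the product side you get a reaction energy of 5.4 kcal/mol in electronic energy between the separate, relaxed molecules of the two sides at B3LYP-D3(BJ)/def2-SVP in the gas phase.

What does the dispersion term contribute? Here, at B3LYP-D3(BJ)/def2-SVP, in electronic energy, the D3(BJ) dispersion term lowers the barrier, counted from the separated molecules, by 6.2 kcal/mol. The single point with that term left out has a barrier of 32.3 kcal/mol in electronic energy above the separated molecules at B3LYP/def2-SVP//B3LYP-D3(BJ)/def2-SVP in the gas phase.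

Now change the basis set and keep the term out. That calculation yields a barrier of 30.4 kcal/mol in electronic energy above the separated molecules at B3LYP/6-31G(d)//B3LYP-D3(BJ)/def2-SVP in the gas phase, and in electronic energy in the gas phase, the change from B3LYP-D3(BJ)/def2-SVP to B3LYP/6-31G(d)//B3LYP-D3(BJ)/def2-SVP raises the barrier, counted from the separated molecules, by 4.3 kcal/mol. With the term back in, you find a barrier of 24.2 kcal/mol in electronic energy above the separated molecules at B3LYP-D3(BJ)/6-31G(d)//B3LYP-D3(BJ)/def2-SVP in the gas phase, and in electronic energy in the gas phase, the change from B3LYP-D3(BJ)/def2-SVP to B3LYP-D3(BJ)/6-31G(d)//B3LYP-D3(BJ)/def2-SVP lowers the barrier, counted from the separated molecules, by 1.9 kcal/mol.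

Which levels remain? Two with other names. For one of them, in electronic energy in the gas phase, the change from B3LYP-D3(BJ)/def2-SVP to ωB97X-D/6-311+G(d,p)//B3LYP-D3(BJ)/def2-SVP raises the barrier, counted from the separated molecules, by 4.6 kcal/mol, and its product side shows a reaction energy of 1.8 kcal/mol in electronic energy between the separate, relaxed molecules of the two sides at ωB97X-D/6-311+G(d,p)//B3LYP-D3(BJ)/def2-SVP in the gas phase. For the other, in electronic energy in the gas phase, the change from B3LYP-D3(BJ)/def2-SVP to ωB97M-V/def2-TZVP//B3LYP-D3(BJ)/def2-SVP raises the barrier, counted from the separated molecules, by 3.5 kcal/mol, and beside it stands a reaction energy of -0.5 kcal/mol in electronic energy between the separate, relaxed molecules of the two sides at ωB97M-V/def2-TZVP//B3LYP-D3(BJ)/def2-SVP in the gas phase.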